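`CN(C)[C:4](=O)[CH-:7][N+:3](C)(C)[CH2:2][CH:5]=[CH2:9]`

How do I read this step from its structures, and what should I allow for when its barrier is worked out by a different calculation?

Start with the bonds that have to be made and broken: C7-C9 has to form and C2-N3 has to break, and both can be read off the reaction as drawn, `CN(C)[C:4](=O)[CH-:7][N+:3](C)(C)[CH2:2][CH:5]=[CH2:9]>>CN(C)[C:4](=O)[C@H:7]([CH2:9][CH:5]=[CH2:2])[N:3](C)C`.

As drawn, from left to right, this step is a [2,3]-sigmatropic rearrangement of an allylic sulfonium or ammonium ylide.

Now take the reactant piece by piece. It is a neutral molecule that carries two formal charges on neighbouring atoms. N3 holds the positive charge and has four carbon substituents: two methyl groups, the methylene carbon C2 and C7. C7 holds the negative charge and bears one hydrogen and the carbonyl carbon C4 of a dimethylamide group. The allyl group on N3 runs from C2 through C5 to the methylene end C9, with a single bond between C2 and C5 and a double bond between C5 and C9.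

Read from the negative carbon, C7, N3, C2, C5 and C9 make an open chain of five atoms, and the new bond joins the two ends of that chain. The allyl unit changes as well: C5-C2 rises to a double bond and C9-C5 drops to a single bond. Nothing leaves the molecule, and reactant and product are isomers.

The product, `[CH2:2]=[CH:5][CH2:9][C@@H:7]([C:4](=O)N(C)C)[N:3](C)C`, has no formal charges. N3 is now a neutral amine nitrogen with its two methyl groups. C7 now bears four different groups, namely hydrogen, the amide carbon C4, N3 and C9, and it is drawn as a stereocentre. C2 is now the methylene end of a vinyl group on C9.

On geometries from B3LYP-D3(BJ)/def2-SVP throughout: electronic energies in the gas phase, with barriers from the reactant at its lowest located minimum.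

This step's barrier is 5.2 kcal/mol at B3LYP-D3(BJ)/def2-SVP and 5.1 kcal/mol at B3LYP-D3(BJ)/def2-TZVP: it moves by -0.1 kcal/mol.

The class's own record, 31 steps computed alike: a median move of +1.7 kcal/mol, eight of ten from -0.1 kcal/mol to +2.3 kcal/mol: this step lies at the lower edge of that span.

The barrier at B3LYP-D3(BJ)/def2-SVP with the class's median added came within 1.8 kcal/mol of the barrier at B3LYP-D3(BJ)/def2-TZVP in eight of ten or more of these steps: allow for as much on a next step of the class.

This step's own sum, 6.9 kcal/mol, misses its barrier at B3LYP-D3(BJ)/def2-TZVP by 1.8 kcal/mol: within the allowance; with nothing added the two barriers lie 0.1 kcal/mol apart; this step is itself among the 31 steps counted. On the same geometries the more reliable ωB97M-V/def2-TZVP gives this step a barrier of 13.4 kcal/mol.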